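Where does the ethyl group of `CCC(=O)C(N)=C=N` land when its bond to the carbonyl carbon breaks?

The labelled structure answers the first part of that question: `C[CH2:1][C:6](=[O:7])[C:5](N)=[C:8]=N`. Here C1 is the methylene end of the ethyl group and C6 is the carbonyl carbon, double-bonded to O7 on path 1's labelling. C5 carries the amino group, and C8 is the carbon between C5 and the terminal nitrogen. Both paths break C1-C6. They part at the place where C1 finds its new partner.

What does each path do to the skeleton? Path 1 runs `C[CH2:1][C:6](=[O:7])[C:5](N)=[C:8]=N>>[H]/N=[C:8](/[C:5](N)=[C:6]=[O:7])[CH2:1]C`. C1-C8 forms and C1-C6 breaks. C6-C5 rises to a double bond and C5-C8 drops to a single bond, and C6 ends doubly bonded to both C5 and O7. Path 2 runs `C[CH2:1][C:6](=O)[C:5](N)=[C:8]=N>>[H]/N=[C:8]1\[C:6](=O)[C:5]1(N)[CH2:1]C`. C1-C5 forms, C6-C8 forms and C1-C6 breaks, while C5-C8 drops to a single bond. C5, C6 and C8 thus close into a three-membered ring in `[H]/N=C1\C(=O)C1(N)CC`. Two questions are now open: how far have the changing bonds come at each saddle point, and how high is each barrier?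

What does the saddle point of path 1 look like? Four of the labelled atoms form a ring at the transition state of path 1, and a bond that changes only in its computed order, C6-O7, lies outside it. The optimised structure has 2.05 Å for C1-C8 and 1.99 Å for C1-C6 at the transition state of path 1. To follow the progress of these bonds, a measure is needed: by bond order is meant the Wiberg bond order in the IAO basis, at B3LYP-D3(BJ)/def2-SVP. On that measure, C1-C8 has made 40% of its change in bond order at the transition state of path 1, and C1-C6 has made 56% of its change in bond order.

And the saddle point of path 2, with its three bonds on the lists of forming and breaking? At the transition state of path 2 the reacting atoms form a ring of four atoms. The structure there has 2.28 Å for C1-C5 and 1.53 Å for C6-C8 and 1.84 Å for C1-C6 at the transition state of path 2. Turning to bond order, C6-C8 has made 83% of its change in bond order. For the two bonds at C1, C1-C5 has made 19% of its change in bond order, and C1-C6 has made 48% of its change in bond order.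

How high are the two barriers? For all energies that come now, the level is ωB97M-V/def2-TZVP//B3LYP-D3(BJ)/def2-SVP in the gas phase and the energies are given in electronic energy, unless something else is named; a barrier is counted from the minimum at the reactant end of the path. Set side by side, from path 1 to path 2 the barrier in electronic energy above the minimum at the reactant end of the path at ωB97M-V/def2-TZVP//B3LYP-D3(BJ)/def2-SVP in the gas phase goes up by 19.2 kcal/mol, from 57.8 kcal/mol to 77.0 kcal/mol. The verdict of the calculation is plain: path 1 is favoured over path 2, of the paths computed.

Where on its path does each transition state stand? The transition state is central in both paths.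

Which of the three bonds of path 2 has come furthest, and in what order do the others stand? In the calculation, at the transition state of path 2, C1-C5 is less advanced than C6-C8, and at the transition state of path 2, C1-C6 is less advanced than C6-C8. Of the two bonds at C1, at the transition state of path 2, C1-C6 is further along than C1-C5.

What do the two products mean for the energy of each path? One path ends in the three-membered ring and the other in the open chain. Between those two ends, the reaction energy in electronic energy between the minima at the two ends of the path at ωB97M-V/def2-TZVP//B3LYP-D3(BJ)/def2-SVP in the gas phase on path 2, 36.1 kcal/mol, is higher than that on path 1, -3.0 kcal/mol.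

One question remains: how far do the barriers hang on the method behind the geometries? Path 1 has a 55.0 kcal/mol barrier in electronic energy above the minimum at the reactant end of the path at B3LYP-D3(BJ)/def2-SVP in the gas phase on path 1. Path 2 has a 76.5 kcal/mol barrier in electronic energy above the minimum at the reactant end of the path at B3LYP-D3(BJ)/def2-SVP in the gas phase on path 2.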